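`CC(=O)[C@@:6]1(C(F)(F)F)[CH2:8][C:1](=O)[O:2]1`

The bonds that have to go are C8-C6 and O2-C1, in `CC(=O)[C@@:6]1(C(F)(F)F)[CH2:8][C:1](=O)[O:2]1>>CC(=O)[C:6](C(F)(F)F)=[O:2].O=[C:1]=[CH2:8]`. The step drawn here, read from left to right, is a [2+2] cycloreversion of a beta-lactone to a ketene and a carbonyl compound.

Reactant: `CC(=O)[C@@:6]1(C(F)(F)F)[CH2:8][C:1](=O)[O:2]1` is one molecule built on a four-membered ring, and going round that ring I meet C6, C8, C1 and O2. C1 is the lactone carbonyl carbon. It bears an oxygen outside the ring by a double bond, and it is singly bonded to the ring oxygen O2 and to C8. C8 is a methylene carbon with two hydrogens, sitting between C1 and C6. C6 is a quaternary carbon and the one stereocentre of the molecule: it bears O2, C8, an acetyl group and a trifluoromethyl group. The acetyl group is a methyl on a ketone carbonyl, joined to C6 through its carbonyl carbon.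

Note for later: C8-C6 and O2-C1 share no atom. They are opposite edges of the ring, so breaking both gives two fragments. Two bonds break, and no new link between separate atoms forms. The other two ring bonds stay in place: C8-C1 rises to a double bond, and C6-O2 rises to a double bond.

One fragment is the ketene `[CH2:8]=[C:1]=O`, where C1 now bears two double bonds, one to C8 and one to its own oxygen. The other fragment is `CC(=O)[C:6](=[O:2])C(F)(F)F`, where C6 is now a ketone carbon, a stereocentre no longer, with the new carbonyl standing right next to the acetyl carbonyl and bearing the trifluoromethyl group on its other side.

In this class one molecule passes through the saddle point; level, geometries and harmonic frequencies: B3LYP-D3(BJ)/def2-SVP, gas phase; both barriers count from the reactant at its lowest located minimum. The energy that vibrations keep at absolute zero, the zero-point energy, differs between starting point and saddle point: that difference is added. The barrier goes from 51.7 kcal/mol in electronic energy to 48.5 kcal/mol with zero-point energy: by -3.2 kcal/mol. 166 reactions of the class are counted: their median correction is -3.0 kcal/mol, and four of five run from -3.5 kcal/mol to -2.6 kcal/mol. What to try on a further reaction of the class: take off 3.0 kcal/mol, allow a margin of 0.5 kcal/mol; at least four cases in five stayed inside that. Here: 48.7 kcal/mol with the median correction, 48.5 kcal/mol by the calculation: 0.2 kcal/mol apart, inside the margin.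

How often such an estimate holds was counted on some computed cases of the class; for further cases it may hold less often.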